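In `COc1ccc([N:9]2[C:6](=O)[CH2:4][C:1]2(C)C)cc1>>COc1ccc([N:9]=[C:6]=O)cc1.C[C:1](C)=[CH2:4]`, two bonds have to break, C4-C6 and C1-N9. The reactant holds them in a four-membered ring of N9, C6, C4 and C1: C1 carries two methyl groups, C6 the carbonyl oxygen, and N9 the methoxyphenyl ring. Once both bonds are gone, two separate molecules stand on the right, `COc1ccc([N:9]=[C:6]=O)cc1` and `[CH2:4]=[C:1](C)C`. In the alkene, C4-C1 rises to a double bond, and in the isocyanate, N9-C6 rises to a double bond.

As drawn, from left to right, this step is a [2+2] cycloreversion of a beta-lactam to an alkene and an isocyanate.

How high does the saddle point stand, what separates the two sides in energy, and how far do both numbers differ from level to level? These questions can be taken in turn.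

The saddle point and the minima on both sides were optimised at B3LYP-D3(BJ)/def2-SVP, and each further level in this account is a single point on those geometries. Here the level is B3LYP-D3(BJ)/def2-SVP in the gas phase, energies are told in electronic energy and a barrier is measured from the reactant at its lowest located minimum, save where something else is named. What is the height of the saddle point at the level of the optimisation? The path from `COc1ccc(N2C(=O)CC2(C)C)cc1` carries a barrier of 45.9 kcal/mol at B3LYP-D3(BJ)/def2-SVP in the gas phase, in electronic energy, above the reactant at its lowest located minimum. And the two sides? Between them the calculation finds a reaction energy of 19.7 kcal/mol at B3LYP-D3(BJ)/def2-SVP in the gas phase, in electronic energy, between the separate, relaxed molecules of the two sides.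

Now the basis set changes. What does B3LYP-D3(BJ)/6-31G(d) give on those geometries? The path carries a barrier of 43.9 kcal/mol at B3LYP-D3(BJ)/6-31G(d)//B3LYP-D3(BJ)/def2-SVP in the gas phase, in electronic energy, above the reactant at its lowest located minimum. For the two sides it has a reaction energy of 20.2 kcal/mol at B3LYP-D3(BJ)/6-31G(d)//B3LYP-D3(BJ)/def2-SVP in the gas phase, in electronic energy, between the separate, relaxed molecules of the two sides. Going from B3LYP-D3(BJ)/def2-SVP to B3LYP-D3(BJ)/6-31G(d)//B3LYP-D3(BJ)/def2-SVP, in electronic energy in the gas phase, lowers the barrier, counted from the reactant at its lowest located minimum, by 2.0 kcal/mol.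

What of B3LYP-D3(BJ)/def2-TZVP, with yet another basis set? On the same geometries the path carries a barrier of 42.2 kcal/mol at B3LYP-D3(BJ)/def2-TZVP//B3LYP-D3(BJ)/def2-SVP in the gas phase, in electronic energy, above the reactant at its lowest located minimum. Between the two sides stands a reaction energy of 12.7 kcal/mol at B3LYP-D3(BJ)/def2-TZVP//B3LYP-D3(BJ)/def2-SVP in the gas phase, in electronic energy, between the separate, relaxed molecules of the two sides. Going from B3LYP-D3(BJ)/def2-SVP to B3LYP-D3(BJ)/def2-TZVP//B3LYP-D3(BJ)/def2-SVP, in electronic energy in the gas phase, lowers the barrier, counted from the reactant at its lowest located minimum, by 3.7 kcal/mol.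

The two remaining levels change the functional and the basis set at once. What does M06-2X/6-311+G(d,p) give? On those geometries the path carries a barrier of 49.6 kcal/mol at M06-2X/6-311+G(d,p)//B3LYP-D3(BJ)/def2-SVP in the gas phase, in electronic energy, above the reactant at its lowest located minimum. The two sides are separated by a reaction energy of 19.5 kcal/mol at M06-2X/6-311+G(d,p)//B3LYP-D3(BJ)/def2-SVP in the gas phase, in electronic energy, between the separate, relaxed molecules of the two sides. Going from B3LYP-D3(BJ)/def2-SVP to M06-2X/6-311+G(d,p)//B3LYP-D3(BJ)/def2-SVP, in electronic energy in the gas phase, raises the barrier, counted from the reactant at its lowest located minimum, by 3.7 kcal/mol.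

That leaves ωB97X-D/6-311+G(d,p). What are its two numbers? For the saddle point it has a barrier of 51.5 kcal/mol at ωB97X-D/6-311+G(d,p)//B3LYP-D3(BJ)/def2-SVP in the gas phase, in electronic energy, above the reactant at its lowest located minimum. For the two sides it has a reaction energy of 21.8 kcal/mol at ωB97X-D/6-311+G(d,p)//B3LYP-D3(BJ)/def2-SVP in the gas phase, in electronic energy, between the separate, relaxed molecules of the two sides. Going from B3LYP-D3(BJ)/def2-SVP to ωB97X-D/6-311+G(d,p)//B3LYP-D3(BJ)/def2-SVP, in electronic energy in the gas phase, raises the barrier, counted from the reactant at its lowest located minimum, by 5.6 kcal/mol.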